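Let us put the reaction on the board, `[H]/N=C\[C:4](=O)/[N:5]=[C:6](/C)[CH:2]=C>>C[C:6]#[N:5].[H]/N=C\[C:4](=O)[CH:2]=C`, and begin where the forecaster began. The forecaster pictured a four-centre shift tied to a fragmentation. It reasoned that the acyl carbon would have to bridge two atoms that are poorly aligned for it. It also reasoned that the growing triple bond would push the nitrogen and its carbon toward linearity inside a small ring, so the cost should be high. Against that, the forecaster thought the in-plane lone pairs on the carbonyl oxygen and on the departing nitrogen could assist the reorganisation. The barrier was therefore expected above that of ordinary pericyclic shifts but below that of a homolytic fragmentation. On the position of the transition state, the forecaster argued that an energy-releasing but geometrically demanding shift should be neither early nor late. The breaking bond to nitrogen was expected to be stretched, and the forming carbon-carbon bond was expected at a long partial-bond distance.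

Now what we can read off the drawing ourselves. In the reactant `[H]/N=C\[C:4](=O)/[N:5]=[C:6](/C)[CH:2]=C`, C4 carries the carbonyl oxygen and is bonded to N5. N5 is double-bonded to C6, and C6 bears a methyl group and the vinyl carbon C2. On the product side we have two molecules, `C[C:6]#[N:5]` and `[H]/N=C\[C:4](=O)[CH:2]=C`. C4-C2 forms, C6-C2 breaks, C4-N5 breaks. The four atoms C4, N5, C6 and C2 make up a ring of four at the saddle point.

How does that ring look? The calculation gives lengths of 1.74 Å for C4-C2 and 1.86 Å for C6-C2 and 1.75 Å for C4-N5 at the transition state. For the two bonds at C2 we can add that C4-C2 at the transition state, 1.74 Å, is shorter than C6-C2, 1.86 Å.

Before we talk about bond orders we fix our terms: by bond order is meant the Wiberg bond order in the IAO basis, by charge the IAO charge, at B3LYP-D3(BJ)/def2-SVP on the data set's geometries. The calculation gives a bond order of 0.63 for C4-C2 at the transition state, and beside it a bond order of 2.17 for C6-N5. For the two breaking bonds, the bond order of C6-C2 at the transition state, 0.47, is smaller than that of C4-N5, 0.53. On how far each has come: C4-C2 has made 60% of its change in bond order at the transition state, C6-C2 has made 55% of its change in bond order, and C4-N5 has made 54% of its change in bond order. Across the ring, on average the three forming and breaking bonds stand at 56% of their change in bond order, and the calculation gives a synchronicity of 0.97 at the transition state.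

The charges around the ring come next. We find C4 with a charge of 0.37 e at the transition state and N5 with a charge of -0.31 e. On the other two corners we find C6 with a charge of 0.23 e and C2 with a charge of -0.22 e.

Now we need energies, and a convention for them: unless something else is named, an energy here is an electronic energy at B3LYP-D3/TZVP in the gas phase, and a barrier is counted from the reactant as the data set optimised it on its own. The saddle point and the energies, at B3LYP-D3/TZVP, come from the RGD1 data set, which assigned the saddle point to this reaction with a trained classifier and reports no path followed from it at a DFT level; ours, on the data set's geometries, are the bond orders and charges, at B3LYP-D3(BJ)/def2-SVP. For the forward step the calculation gives a barrier of 80.4 kcal/mol in electronic energy at B3LYP-D3/TZVP in the gas phase (above the reactant as the data set optimised it on its own). For the two sides set against each other it gives a 10.2 kcal/mol reaction energy in electronic energy at B3LYP-D3/TZVP in the gas phase (between the molecules of the two sides, each as the data set optimised it on its own). The calculation thus puts the separate products above the reactant, so the forecaster's guess of an energy-releasing shift does not hold at this level. For the way back it gives a reverse barrier in electronic energy at B3LYP-D3/TZVP in the gas phase (above the separate products, each as the data set optimised it on its own) that comes to 70.2 kcal/mol.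

Then we go through the items one by one. On the position of the saddle point: the blind forecast that the transition state would be central holds: this is a central transition state. On the new carbon-carbon bond: the blind forecast of 2.10 Å for C4-C2 at the transition state was 0.36 Å too long. On the bond from the acyl carbon to nitrogen: the forecast of 1.90 Å for C4-N5 was 0.15 Å too long, which counts as a hit. On the height of the barrier: the blind forecast of 44.0 kcal/mol for the barrier in electronic energy at B3LYP-D3/TZVP in the gas phase (above the reactant as the data set optimised it on its own) was 36.4 kcal/mol too low.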